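How high is the barrier for this cobalt hydride to become its alkyl? Begin with the drawing: `[CoH:4]<-1(<-[CH2:3]=[CH:6]1[C@]1(C)C(=C(C)C(S1)=O)O)(<-[P:5](C)(c1ccccc1)C)(<-[C-]#[O+])<-[C-:1]#[O+]>>[Co:4]([CH2:3][CH2:6][C@@]1(C)SC(C(=C1O)C)=O)(<-[C-]#[O+])(<-[C-:1]#[O+])<-[P:5](c1ccccc1)(C)C`. The drawing shows an insertion of an alkene into a cobalt-hydrogen bond that gives the linear alkyl. At the start Co4 holds dimethylphenylphosphine and two carbon monoxide ligands. Co4 also carries H4 and the alkene, in which C3 is the terminal methylene and C6 the inner carbon. C6 bears a five-membered ring that holds sulfur, a hydroxyl group and a ring carbonyl. The origin of both energies and geometries is OrbMol v2 (a neural network potential); OrbMol v2 imitates ωB97M-V/def2-TZVPD, and a small network taught at this level on like steps corrected geometries and energies alike. All three points were computed as singlets, and one arrangement of the ligands was computed.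

The forecaster had the drawing, the kind of step, the method and a note on the starting form, but no number. The forecaster read the start as a crowded cobalt hydride and judged that the alignment of its alkene spared any large reorganisation, leaving a simple slide of H4 onto C6. It reasoned that the phosphine made the hydride richer in electrons and more mobile, while the carbonyls kept the alkene electrophilic. It expected the barrier to climb modestly, as H4 had to reach the internal carbon, where the ring crowded the closing arrangement, although it noted that the unhindered C3 took readily to the metal. The forecaster judged the end an electron-poor alkyl that gained a strong carbon-hydrogen bond, lost the hold of the alkene and won some energy back through a weak contact, and it expected a mildly downhill step. It pictured the saddle point as agostic in type, with H4 still firmly on cobalt and the new bond still far from formed.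

Now the calculation. Gas-phase electronic energy is meant, counted from the starting form. The answer to the question is an activation barrier of 2.7 kcal/mol. A single starting conformer stands behind the barrier. No other reactive group of the molecule was tried. On the barrier the forecaster said 8.0 kcal/mol, which is 5.3 kcal/mol too high. The companion figure is 4.7 kcal/mol for the reverse step. The second minimum sits 2.0 kcal/mol below the first. For the end minus the start the guess came to -3.0 kcal/mol, 1.0 kcal/mol too low. In one direction, forward or back, the barrier lies near the method's error. Zero-point energy is missing from the electronic energies, and a hydrogen moves in this step.

The geometry comes next. At the start the alkene is already lined up with the bond from Co4 to H4. On Co4, P5 starts opposite H4, and at the end it still stands opposite H4. C6-H4 forms, and Co4-H4 and Co4-C6 pass into an agostic contact. C6-H4 passes from 1.62 Å in the transition structure to 1.20 Å at the end. For C6-H4 at the transition state the guess was 1.72 Å, 0.10 Å too long. At the start Co4-H4 is 1.47 Å, at the saddle point 1.49 Å, at the end 1.66 Å. For Co4-H4 at the saddle point the guess was 1.55 Å, 0.06 Å too long. Co4-C6 passes from 2.16 Å at the start to 2.11 Å in the transition structure and to 2.16 Å at the end. At the start C6-C3 is 1.37 Å, at the saddle point 1.41 Å, at the end 1.48 Å. Co4-C3 goes from 2.05 Å at the saddle point to 1.96 Å at the end. The drawing omits it, but at the end H4 and C6 are still held by Co4, an agostic contact. The calculation did not choose which carbon ends on cobalt; the drawing set it.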